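Question: how high is the barrier for the exo addition of `Br[c:1]1[cH:9][cH:8]o[cH:3]1` to `O=C1[CH:7]=[CH:2]C(=O)C(F)=C1`, and which numbers can carry that name?

Read the structures as drawn. The furan carries bromine on C1. Its ring oxygen is bonded to C3 and to C8, the two carbons that take part in bonding to the other molecule. In the quinone, C2 and C7 are joined by a double bond, and each of them stands next to a carbonyl carbon; the fluorine sits on the other double bond of that ring. C8-C7 forms and C3-C2 forms. C8-C9 drops to a single bond, C1-C3 drops to a single bond, C7-C2 drops to a single bond, and C9-C1 rises to a double bond. The product `O=C1C=C(F)C(=O)[C@H:2]2[C@@H:7]1[C@@H:8]1[CH:9]=[C:1](Br)[C@H:3]2O1` keeps the oxygen as a bridge between C3 and C8. At the exo saddle point the reacting atoms form a ring of six atoms.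

The forecaster reasoned that the two carbonyl groups and the fluorine should make the quinone an eager partner. It reasoned that the furan would be a reluctant diene, and that the bromine would make it less willing to donate. The forecaster judged that these two influences would about balance in the barrier. For the reaction energy it reasoned that turning two pi bonds into two sigma bonds should release energy, and that the furan's lost stabilisation and the oxygen bridge would take part of it back.

Now the convention: barriers are counted from the separated molecules; unless something else is named they are given in electronic energy, in the gas phase, at ωB97M-V/def2-TZVP//B3LYP-D3(BJ)/def2-SVP. For the same geometries, the barrier in electronic energy above the separated molecules in the gas phase, always with the saddle point and the minima on both sides as optimised at B3LYP-D3(BJ)/def2-SVP, comes to 11.4 kcal/mol at B3LYP-D3(BJ)/def2-SVP, 15.2 kcal/mol at B3LYP-D3(BJ)/def2-TZVP, 9.8 kcal/mol at PBE0-D3(BJ)/def2-TZVP, 12.7 kcal/mol at ωB97X-D/def2-SVP and 14.1 kcal/mol at ωB97M-V/def2-TZVP. On the height of the saddle point, the blind forecast of 17.0 kcal/mol for the barrier in electronic energy above the separated molecules at ωB97M-V/def2-TZVP//B3LYP-D3(BJ)/def2-SVP in the gas phase lies 2.9 kcal/mol over the calculated value. The blind forecast of -13.0 kcal/mol for the reaction energy in electronic energy between the separate, relaxed molecules of the two sides at ωB97M-V/def2-TZVP//B3LYP-D3(BJ)/def2-SVP in the gas phase lies 1.7 kcal/mol over the calculated value and counts as a hit.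

The starting point of the count comes next. With the complex as zero the calculation finds a barrier in electronic energy above the complex of the two partners at ωB97M-V/def2-TZVP//B3LYP-D3(BJ)/def2-SVP in the gas phase that comes to 20.5 kcal/mol. The distance between the two zeros is available at the level of the geometry: counted from the complex of the two partners the barrier in electronic energy at B3LYP-D3(BJ)/def2-SVP in the gas phase is 8.6 kcal/mol higher than counted from the separated molecules. One caution: in a basis of this size each partner borrows the other's basis functions once the two are close, which lowers the complex and the transition state by a few kcal/mol against the separated molecules (basis-set superposition).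

Then the level of theory, each set against the geometry's own. With the other basis, in electronic energy in the gas phase, the change from B3LYP-D3(BJ)/def2-SVP to B3LYP-D3(BJ)/def2-TZVP//B3LYP-D3(BJ)/def2-SVP raises the barrier, counted from the separated molecules, by 3.7 kcal/mol. For the second functional, in electronic energy in the gas phase, the change from B3LYP-D3(BJ)/def2-SVP to PBE0-D3(BJ)/def2-TZVP//B3LYP-D3(BJ)/def2-SVP lowers the barrier, counted from the separated molecules, by 1.6 kcal/mol. For the third, in electronic energy in the gas phase, the change from B3LYP-D3(BJ)/def2-SVP to ωB97X-D/def2-SVP//B3LYP-D3(BJ)/def2-SVP raises the barrier, counted from the separated molecules, by 1.2 kcal/mol.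

The medium closes the answer. For acetonitrile, going from the gas phase to the SMD (solvation model based on density) continuum model of acetonitrile at B3LYP-D3(BJ)/def2-SVP, in electronic energy, moves the barrier, counted from the separated molecules, by 0.1 kcal/mol, which counts as about the same. For toluene, going from the gas phase to the SMD (solvation model based on density) continuum model of toluene at B3LYP-D3(BJ)/def2-SVP, in electronic energy, moves the barrier, counted from the separated molecules, by 0.5 kcal/mol, which counts as about the same.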